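The bonds to be made and broken are read from the labels of `O=[C:8]=[CH2:9].c1coc([C:5]#[CH:3])c1>>O=[C:8]1[CH2:9][CH:3]=[C:5]1c1ccco1`. The step drawn here, read from left to right, is a [2+2] cycloaddition of a ketene with an alkyne to a cyclobutenone. Two bonds form, C9-C3 and C8-C5, and each joins a carbon of one reactant to a carbon of the other. No bond breaks as drawn. C9-C8 drops to a single bond. C5-C3 is a triple bond in the alkyne and a double bond in the product. One reactant is the ketene, an unbranched chain of oxygen, C8 and C9. C8 bears no hydrogen and has a double bond to the oxygen and a double bond to C9. C9 is a methylene end, with two hydrogens and no other substituent. The other reactant is an alkyne with two different ends. C3 is its terminal carbon and bears one hydrogen. C5 is its internal carbon and bears a furan ring, attached through the ring carbon next to the ring oxygen. That ring has five atoms, four carbons and one oxygen, and it is drawn unchanged on both sides of the reaction. The methylene end of the ketene thus meets the hydrogen-bearing end of the alkyne, and the central ketene carbon meets the furan-bearing end. New in the product is a four-membered ring of C8, C9, C3 and C5. C8 is now a ring carbonyl carbon, C9 a ring methylene, and the ring double bond joins C3, with its hydrogen, to C5, with its furan ring. On geometries from B3LYP-D3(BJ)/def2-SVP throughout: electronic energies in the gas phase, with barriers from the separated molecules. Between B3LYP-D3(BJ)/def2-SVP and ωB97M-V/def2-TZVP this step's barrier moves by +6.0 kcal/mol: from 25.2 kcal/mol to 31.2 kcal/mol. Of its class 70 steps are computed alike: for them that move has a median of +6.7 kcal/mol, and eight of ten lie between +5.8 kcal/mol and +8.1 kcal/mol: this step lies inside that span. A next step of this class computed alike: its barrier at B3LYP-D3(BJ)/def2-SVP plus the class's median, give or take 1.4 kcal/mol, is what to expect at ωB97M-V/def2-TZVP: it held in eight of ten or more of these steps. For this step too the sum came within the allowance: 31.9 kcal/mol, 0.7 kcal/mol from its barrier at ωB97M-V/def2-TZVP; taken as it is, the barrier at B3LYP-D3(BJ)/def2-SVP misses that at ωB97M-V/def2-TZVP by 6.0 kcal/mol; this step is one of the 70 steps counted.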